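`CC(=O)O/[CH:8]=[CH:9]/[CH2:5][O:2][C:4](C)=[CH2:3]>>CC(=O)O[C@H:8]([CH2:3][C:4](C)=[O:2])[CH:9]=[CH2:5]`

`CC(=O)/[CH:8]=[CH:9]/[CH2:5][O:2][C:4](C)=[CH2:3]>>CC(=O)[C@H:8]([CH2:3][C:4](C)=[O:2])[CH:9]=[CH2:5]`

The pair shown is made of two reactions of a single class: each time, from left to right as drawn, a Claisen-type [3,3]-sigmatropic rearrangement of an allyl vinyl or allyl aryl ether, sulfide or amine.

In both the acetoxy member and the acetyl member, the left-hand side is one open-chain ether: O2 joins C5 to C4, C4 carries a methyl group and is double-bonded to the methylene end C3, and C5 is attached to C9, which is double-bonded to C8. The right-hand side of each is one open-chain ketone, in which C4 bears the methyl group and O2, a methylene C3 links C4 to C8, and C8 bears C9, the inner carbon of a vinyl end whose terminal carbon is C5. C3-C8 is a new bond, and O2-C5 is lost. C4-O2 rises to a double bond, C5-C9 rises to a double bond, C3-C4 drops to a single bond and C9-C8 drops to a single bond. The one group that is changed sits directly on C8, an atom whose bonds change, on both sides of each reaction. The acetoxy member has there an acetoxy group, bound through its single-bonded oxygen; the acetyl member has an acetyl group, bound through its carbonyl carbon. On the left-hand side, C8 is an alkene carbon bearing this group and one hydrogen; on the right-hand side, it is a saturated carbon bearing the group, one hydrogen, C3 and C9.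

Both reaction energies are defined alike: the difference between the reactant and the product, each at its lowest located minimum, with the left-hand side subtracted; only the medium changes; the reaction energies stay electronic and at B3LYP-D3(BJ)/def2-SVP; a difference of 1.0 kcal/mol or less is too close to call; above that, the lower reaction energy is the more negative or less positive one; the four numbers rest on the structures optimised in the gas phase. In the gas phase the reaction energy of the acetoxy member is -18.7 kcal/mol and that of the acetyl member -18.4 kcal/mol: too close to call, the difference being 0.3 kcal/mol. The reaction energies in a conductor-like polarizable continuum model of toluene are -19.6 kcal/mol (the acetoxy member) and -18.5 kcal/mol (the acetyl member): a difference of 1.1 kcal/mol, and the acetoxy member lies lower. The difference, the acetyl member's reaction energy less the acetoxy member's, is what a formal exchange would cost or give: the acetyl member's reaction forwards together with the acetoxy member's backwards. The shifts from the gas phase to the conductor-like model of toluene are -0.9 kcal/mol (the acetoxy member) and -0.1 kcal/mol (the acetyl member); with its sign, the difference is +0.3 kcal/mol before and +1.1 kcal/mol after the change, 0.8 kcal/mol apart. In this class, where 1,477 pairs of 1,515 reactions are counted, this change of medium shifts a reaction energy by 0.6 kcal/mol and the difference within a pair by 0.3 kcal/mol, median sizes; in eight pairs out of ten the difference changes by at most 0.6 kcal/mol; a lower member can be named in the gas phase in 1,083 pairs: in the conductor-like model of toluene the same member is lower in 1,015, the other in none, and the call is too close in 68; the pairs counted for the class include this pair. Looking ahead to the next pair of this class, take the difference in the conductor-like model of toluene to be its value in the gas phase: within 0.6 kcal/mol of that value eight times out of ten; of the 1,083 ranked pairs the ranking survives in 1,015; one reaction energy alone shifts by 0.6 kcal/mol in the median, at least double the 0.3 kcal/mol of a difference; the counts compare one setting with the other and give no verdict on the continuum model. This pair: a change of 0.8 kcal/mol in the difference, outside the 0.6 kcal/mol that covers eight pairs in ten; and a ranking is possible in the conductor-like model of toluene (the acetoxy member lower) but not in the gas phase.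

How often such an estimate holds was counted on some computed cases of the class; for further cases it may hold less often.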